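I start with the groups as drawn. In `Cl/[CH:9]=[CH:3]\[CH:6]=[CH2:1]` the chlorine sits on C9, and C1 is a methylene end. In `C/[CH:5]=[CH:4]\C#N` the methyl group sits on C5 and the cyano group sits on C4. Now I look at the product, `C[C@H:5]1[CH2:1][CH:6]=[CH:3][C@H:9](Cl)[C@H:4]1C#N`. C5 is joined to C1 and to C4. C9 keeps the chlorine and is joined to C4, and C4 keeps the cyano group. The chain C1, C6, C3, C9 and the pair C5, C4 have become a six-membered ring.

I list the bonds. C1-C5 forms. C9-C4 forms. C6-C3 rises to a double bond. C1-C6 drops to a single bond. C3-C9 drops to a single bond. C5-C4 drops to a single bond. All of this belongs to one step. At the saddle point the reacting atoms form a ring of six atoms, and the arrangement is endo.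

The saddle point and the minima on both sides were optimised at B3LYP-D3(BJ)/def2-SVP in the gas phase. Every other level here is a single point on those structures. I have two questions. How high is the barrier at each level? How far does each number lie from the one at the geometry's own level?

Energies are given in electronic energy at B3LYP-D3(BJ)/def2-SVP in the gas phase, unless something else is named, and a barrier is counted from the separated molecules. I begin at the geometry's own level, with a barrier in electronic energy above the separated molecules at B3LYP-D3(BJ)/def2-SVP in the gas phase that comes to 20.6 kcal/mol. Next comes a barrier in electronic energy above the separated molecules at B3LYP/def2-SVP//B3LYP-D3(BJ)/def2-SVP in the gas phase that comes to 31.8 kcal/mol. Then I change the basis set, and the calculation gives a barrier in electronic energy above the separated molecules at B3LYP/6-31G(d)//B3LYP-D3(BJ)/def2-SVP in the gas phase that comes to 31.9 kcal/mol.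

Now the reaction energies, in the same order. The geometry's own level yields a -42.9 kcal/mol reaction energy in electronic energy between the separate, relaxed molecules of the two sides at B3LYP-D3(BJ)/def2-SVP in the gas phase. Next stands a -33.5 kcal/mol reaction energy in electronic energy between the separate, relaxed molecules of the two sides at B3LYP/def2-SVP//B3LYP-D3(BJ)/def2-SVP in the gas phase. Then I write down a -33.9 kcal/mol reaction energy in electronic energy between the separate, relaxed molecules of the two sides at B3LYP/6-31G(d)//B3LYP-D3(BJ)/def2-SVP in the gas phase.

I return to the barrier and take the shifts. What does the dispersion term do at the saddle point? At B3LYP-D3(BJ)/def2-SVP, in electronic energy, the D3(BJ) dispersion term lowers the barrier, counted from the separated molecules, by 11.2 kcal/mol. And what does the change of level with the other basis set do? In electronic energy in the gas phase, the change from B3LYP-D3(BJ)/def2-SVP to B3LYP/6-31G(d)//B3LYP-D3(BJ)/def2-SVP raises the barrier, counted from the separated molecules, by 11.3 kcal/mol (this shift includes the effect of dropping the dispersion correction).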